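The forecaster thought first of a dipole adding across a ring double bond, and it reasoned that both molecules would be short of electrons. It argued that a cyano group on the carbon end of the dipole should pull its orbitals down, and that the quinone double bond, with a carbonyl group at either side and a bromine on one carbon, should be no donor either. With such a pairing the forecaster expected a barrier of middling height, and it thought that bending a nearly linear dipole would add to the cost. On the two new bonds the forecaster reasoned that the carbon-carbon contact should be the closer one at the saddle point, since that kind of bonding was thought to go ahead as a rule. It expected the oxygen end, heading for the carbon that carries bromine, to stay at a greater distance. Finally the forecaster judged that the reaction should release a good deal of energy, so that the saddle point would come before the midpoint of the path.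

Now let us put the structures on the board and name things properly. We write `N#C[C:5]#[N+:2][O-:8].O=C1C=CC(=O)[CH:1]=[C:7]1Br>>N#C[C:5]1=[N:2][O:8][C@:7]2(Br)C(=O)C=CC(=O)[C@H:1]12`, and partner A is `N#C[C:5]#[N+:2][O-:8]`, which bears N2, C5 and O8, and partner B is `O=C1C=CC(=O)[C:7](Br)=[CH:1]1`, which bears C1 and C7. Reading the drawing, C5-C1 forms and O8-C7 forms, which closes a ring of five atoms fused onto the six-membered ring of the quinone. C7 keeps its bromine and C1 keeps its hydrogen. The cyano group stays on C5 throughout.

What does the saddle point look like? We start with the carbon end of partner A, where the optimised structure has a C5-C1 distance of 2.12 Å at the transition state. The forecast of 2.15 Å for C5-C1 was 0.03 Å too long, which counts as a hit. For scale, the same contact ends as a C5-C1 distance of 1.52 Å at the product end of the path. Then we turn to the oxygen end, and here we find an O8-C7 distance of 2.41 Å at the transition state. On this second contact, the forecast of 2.45 Å for O8-C7 was 0.04 Å too long, which counts as a hit. This one finishes as an O8-C7 distance of 1.43 Å at the product end of the path.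

Distances are one way of asking how far the bonds have come; bond orders are another. A word on definitions before we use them: charges are IAO charges and bond orders are Wiberg bond orders in the IAO basis, at B3LYP-D3(BJ)/def2-SVP. At the carbon end, C5-C1 has covered 34% of the way to its product bond order at the transition state. At the oxygen end, O8-C7 has covered 19% of the way to its product bond order. If we want one figure for the pair, on average the two forming bonds stand at 27% of their change in bond order. As to where the saddle point sits on the path, the blind forecast that the transition state would be early holds: the saddle point is early.

We can also glance at the frontier orbitals of the two molecules, which is where the thinking about pairing began. The computed orbital energies say that the gap from the HOMO of partner B to the LUMO of partner A at B3LYP-D3(BJ)/def2-SVP, 5.4 eV, is larger than the gap from the HOMO of partner A to the LUMO of partner B at B3LYP-D3(BJ)/def2-SVP, 4.5 eV.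

That leaves the energies, and we need a convention before we write any on the board: barriers are counted from the complex of the two partners; unless something else is named they are given in electronic energy, in the gas phase, at PBE0-D3(BJ)/def2-TZVP//B3LYP-D3(BJ)/def2-SVP. Across the whole path the calculation finds a reaction energy in electronic energy between the minima at the two ends of the path at PBE0-D3(BJ)/def2-TZVP//B3LYP-D3(BJ)/def2-SVP in the gas phase that comes to -31.9 kcal/mol. How much does the height of the climb depend on the functional? We have several single-point answers on the same geometries. One of them is a barrier of 20.5 kcal/mol in electronic energy above the complex of the two partners at M06-2X/def2-TZVP//B3LYP-D3(BJ)/def2-SVP in the gas phase. Another is a barrier of 17.0 kcal/mol in electronic energy above the complex of the two partners at ωB97M-V/def2-TZVP//B3LYP-D3(BJ)/def2-SVP in the gas phase. The one we keep as our reference comes as a barrier of 14.8 kcal/mol in electronic energy above the complex of the two partners at PBE0-D3(BJ)/def2-TZVP//B3LYP-D3(BJ)/def2-SVP in the gas phase. Set against that number, the blind forecast of 12.0 kcal/mol for the barrier in electronic energy above the complex of the two partners at PBE0-D3(BJ)/def2-TZVP//B3LYP-D3(BJ)/def2-SVP in the gas phase was 2.8 kcal/mol too low.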